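In `O=C1CC[N+:7](=[CH2:5])[N-:3]1.C[C:1]#[C:6]Br>>C[C:1]1=[C:6](Br)[N:3]2C(=O)CC[N:7]2[CH2:5]1` two bonds form, C5-C1 and N3-C6. C5-N7 drops to a single bond, and the triple bond C1-C6 becomes a double bond. C5 is the methylene end of the dipole-bearing ring, N3 carries the formal negative charge and N7 the formal positive one; both charges are gone in the drawn product. The methyl group stays on C1 and the bromine on C6, and a new ring of five atoms closes through C1, C6, N3, N7 and C5. The step drawn here, read from left to right, is a 1,3-dipolar cycloaddition of an azomethine imine to an alkyne. How high is the barrier of this step? What happens to that height when the kind of energy is exchanged, and what happens when the count begins somewhere else?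

What follows is electronic energy at ωB97M-V/def2-TZVP on geometries from B3LYP-D3(BJ)/def2-SVP in the gas phase, with each barrier counted from the separated molecules, wherever nothing else is named. The calculation places the saddle point at a 12.6 kcal/mol barrier above the separated molecules, in electronic energy at ωB97M-V/def2-TZVP//B3LYP-D3(BJ)/def2-SVP in the gas phase. The first term on top of the bare energy brings a 13.7 kcal/mol barrier above the separated molecules, in electronic energy with zero-point energy at ωB97M-V/def2-TZVP//B3LYP-D3(BJ)/def2-SVP in the gas phase. Next comes a 13.2 kcal/mol barrier above the separated molecules, in enthalpy at ωB97M-V/def2-TZVP//B3LYP-D3(BJ)/def2-SVP in the gas phase. The free energy of activation is the difference in Gibbs free energy between the transition state and the reactants in their standard state, the quantity that enters the rate constant of transition state theory. For this step the computed value is a 25.9 kcal/mol barrier above the separated molecules, in free energy (harmonic, 1 atm) at ωB97M-V/def2-TZVP//B3LYP-D3(BJ)/def2-SVP in the gas phase. A separate treatment of the low vibrational modes leads to a 26.1 kcal/mol barrier above the separated molecules, in free energy (low modes after Grimme, 1 atm) at ωB97M-V/def2-TZVP//B3LYP-D3(BJ)/def2-SVP in the gas phase. What does the standard state do? With the harmonic modes, the new standard state gives a 24.0 kcal/mol barrier above the separated molecules, in free energy (harmonic, 1 M) at ωB97M-V/def2-TZVP//B3LYP-D3(BJ)/def2-SVP in the gas phase. With the treated low modes, the same state gives a 24.2 kcal/mol barrier above the separated molecules, in free energy (low modes after Grimme, 1 M) at ωB97M-V/def2-TZVP//B3LYP-D3(BJ)/def2-SVP in the gas phase.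

Each of these values starts from molecules apart. The two partners can also meet in a complex, and that minimum at the reactant end of the path is a starting point of its own. How high does the same saddle point stand from there? The computed answer is a 17.0 kcal/mol barrier above the complex of the two partners, in electronic energy at ωB97M-V/def2-TZVP//B3LYP-D3(BJ)/def2-SVP in the gas phase. The same starting point carries a 20.7 kcal/mol barrier above the complex of the two partners, in free energy (harmonic, 1 M) at ωB97M-V/def2-TZVP//B3LYP-D3(BJ)/def2-SVP in the gas phase.

The path ends at the bicyclic product. The smaller basis has a reaction energy of -54.8 kcal/mol between the minima at the two ends of the path, in electronic energy at B3LYP-D3(BJ)/def2-SVP in the gas phase. The step has a reaction energy of -54.9 kcal/mol between the minima at the two ends of the path, in electronic energy at ωB97M-V/def2-TZVP//B3LYP-D3(BJ)/def2-SVP in the gas phase.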